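We put the step on the board, left to right: `C[C:10](=[O:9])[CH:4]=[C:7]=[O:2].c1csc([CH:3]=[O:8])c1>>C[C:10]1=[CH:4][C:7](=[O:2])[O:8][C@H:3](c2cccs2)[O:9]1`. The forecaster thought first of the central ketene carbon C7 as the most electrophilic site in the drawing. The step drawn here, read from left to right, is a [4+2] cycloaddition of an alpha-oxoketene with a carbonyl compound to a 1,3-dioxin-4-one. Partner A is `C[C:10](=[O:9])[CH:4]=[C:7]=[O:2]`, which bears O2, C4, C7, O9 and C10, and partner B is `[O:8]=[CH:3]c1cccs1`, which bears C3 and O8.

Let us read the drawing slowly before we go on. In partner A, C10 carries a methyl group and the oxygen O9, C4 links C10 to C7, and C7 ends in O2. In partner B, the aldehyde carbon C3 stands on a thiophene ring and is doubly bonded to O8. Two bonds form: O9-C3 and C7-O8. The product on the right holds a six-membered ring. In the drawing O9-C10, C3-O8 and C4-C7 each drop to a single bond, and C10-C4 rises to a double bond.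

Now we follow the forecaster's reasoning. The forecaster reasoned that the aldehyde oxygen O8 would be the natural nucleophile of its partner. It expected O8 to reach C7 as the first and most advanced contact, and it expected C7-O8 to be well along at the transition state. The forecaster argued that C3 would become electron-poor as O8 donated and that the thiophene ring would stabilize that developing positive character. It concluded that O9-C3 could therefore stay long, with O9 in no more than a loose contact. The forecaster reasoned that the reaction would be strongly exothermic and that the reactive ketene would hold the barrier down. The forecaster concluded that a transition state with one bond partly made and the other barely begun would sit early on the path.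

Now we turn to the calculation, and for energies we need a convention: barriers are counted from the separated molecules; unless something else is named they are given in electronic energy, in the gas phase, at ωB97X-D/def2-TZVP//B3LYP-D3(BJ)/def2-SVP. For the whole step we arrive at a reaction energy in electronic energy between the separate, relaxed molecules of the two sides at ωB97X-D/def2-TZVP//B3LYP-D3(BJ)/def2-SVP in the gas phase that comes to -23.4 kcal/mol. The way there passes over an 8.8 kcal/mol barrier in electronic energy above the separated molecules at ωB97X-D/def2-TZVP//B3LYP-D3(BJ)/def2-SVP in the gas phase. The blind forecast of 12.0 kcal/mol for the barrier in electronic energy above the separated molecules at ωB97X-D/def2-TZVP//B3LYP-D3(BJ)/def2-SVP in the gas phase was 3.2 kcal/mol too high.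

What does each partner pay for that climb? The electronic distortion energy of partner A at B3LYP-D3(BJ)/def2-SVP in the gas phase, 14.7 kcal/mol, is larger than that of partner B, 3.5 kcal/mol. Set against this stands an electronic interaction energy of -18.2 kcal/mol between the two distorted partners at the transition state at B3LYP-D3(BJ)/def2-SVP in the gas phase. Now the frontier orbitals of the pair. The gap from the HOMO of partner A to the LUMO of partner B at B3LYP-D3(BJ)/def2-SVP, 5.0 eV, is smaller than the gap from the HOMO of partner B to the LUMO of partner A at B3LYP-D3(BJ)/def2-SVP, 5.4 eV.

Let us draw the geometry of the transition state next. The optimised structure has O9-C3 at 2.21 Å at the transition state. The forecast of 2.45 Å for O9-C3 was 0.24 Å too long. The second forming bond comes with C7-O8 at 1.97 Å. The forecast of 1.65 Å for C7-O8 was 0.32 Å too short. For scale we note O9-C3 at 1.43 Å at the product end of the path, along with C7-O8 at 1.39 Å.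

What do these two contacts look like as bonds? The bond orders are of Wiberg's kind, in the IAO basis, at B3LYP-D3(BJ)/def2-SVP. The two forming bonds carry a bond order of 0.16 for O9-C3 at the transition state and a bond order of 0.28 for C7-O8. In the old skeleton we read a bond order of 1.64 for O9-C10, a bond order of 1.59 for C3-O8 and a bond order of 1.46 for C4-C7. Beside these we write a bond order of 1.19 for C10-C4 and a bond order of 2.00 for C7-O2.

How many stages do we draw on the board? The path runs in one stage. And how far have the two new bonds come? O9-C3 has covered 17% of the way to its product bond order at the transition state, and C7-O8 has covered 29% of the way to its product bond order. On average the two forming bonds stand at 23% of their change in bond order, and the calculation adds a synchronicity of 0.72 at the transition state. The blind forecast that the transition state would be early holds: the transition state is early.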